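Read off the bonds that have to be made and broken in the reaction as drawn: `[O:4]=[CH:3]c1nc(SC)oc1.[OH:7][C:2]([C@H]1[N:10](CCC1)/[CH:11]=[CH:1]/C)=O>>[N+:10]1(/[C@@H](CCC1)[C:2](=O)[O-:7])=[CH:11]\[C@@H:1](C)[C@H:3]([OH:4])c1nc(oc1)SC`. C3-C1 forms, O4-H7 forms, and H7-O7 breaks. What are the pieces that carry these atoms? The substrate has a five-membered ring with a methylthio group on it. C3 is its aldehyde carbon and O4 the aldehyde oxygen. In the propanal proline enamine, C1 is doubly bonded to C11, and C11 is bonded to the ring nitrogen N10. H7 sits on O7, in the acid group. What happens to the neighbouring bonds? C11-C1 drops to a single bond, N10-C11 becomes double, and C3-O4 becomes a single bond. In the product, N10 carries a positive formal charge and O7 a negative one. What happens here is an addition of a proline enamine to an aldehyde.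

So how high is the saddle point of this step? Is that one number, or does it change with the kind of energy and with the zero of the count? For this step, energies are gas-phase electronic energy, measured from the separated molecules, where nothing else is named. A neural network potential named OrbMol v2 produced the geometries and energies. The calculation returns a barrier that comes to 9.6 kcal/mol above the separated molecules, in electronic energy. The barrier belongs to a single starting conformer.

Now change the kind of energy. In the treatment of low modes after Grimme, each vibration's entropy lies between that of a harmonic oscillator and that of a free rotor, and the softer the vibration, the closer to the rotor, while zero-point energy and enthalpy stay harmonic. What does this do to our saddle point? Free energy (low modes treated after Grimme, 1 atm and 298 K) instead of electronic energy raises the barrier measured from the separated molecules by 14.1 kcal/mol. The step then has a barrier that comes to 23.7 kcal/mol above the isolated molecules, in free energy.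

And the zero? When two molecules meet, where do you begin the count? The electronic barrier is 11.6 kcal/mol higher from the partners' complex than from the separated molecules. This step has a barrier that comes to 21.2 kcal/mol above the partners' complex, in electronic energy. Its counterpart is a barrier that comes to 20.8 kcal/mol above the partners' complex, in free energy.

Where does the step lead? The computation returns a reaction energy of 1.4 kcal/mol between the path's two minima (from the complex, not from the separated molecules), in electronic energy. The potential mimics ωB97M-V/def2-TZVPD. The energy of the saddle point was lowered by three tenths of a kcal/mol, to agree with DFT on related steps. Zero-point energy is left out of the electronic energies, while a hydrogen moves in this step.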